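`CC(C)[C:5](/[CH:6]=[N:8]/C)=[C:2](\C)[CH3:3]`

In the reactant, C2 carries a methyl group and a second methyl carbon, C3, which bears H3. C2 is doubly bonded to C5, and C5 carries an isopropyl group and the imine carbon C6. C6 is doubly bonded to N8, and N8 carries a methyl group and no hydrogen. The chain from C3 through C2, C5 and C6 to N8 holds five heavy atoms, so H3 has to travel from one end of this chain to the other. The reaction as drawn is `CC(C)[C:5](/[CH:6]=[N:8]/C)=[C:2](\C)[CH3:3]>>CC(C)/[C:5](=[CH:6]/[NH:8]C)[C:2](C)=[CH2:3]`. As drawn, from left to right, this step is a [1,5] sigmatropic shift of hydrogen from a methyl group, cis to the imine carbon and facing the lone pair of nitrogen, to the nitrogen of a 1-azadiene, giving a dienamine.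

H3-N8 forms and H3-C3 breaks. Along the chain, C3-C2 rises to a double bond, C2-C5 drops to a single bond, C5-C6 rises to a double bond and C6-N8 drops to a single bond. C3 becomes a terminal methylene group, and N8 bears the former H3 and its methyl group.

From the structures one would expect H3 to bridge C3 and N8 at the transition state. The forecaster reasoned that the lengthening of H3-C3 and the shortening of H3-N8 would be coupled, so that neither change would clearly precede the other. The path should then run in a single stage through one transition state. The forecaster judged the exchange of a carbon-carbon double bond and an imine for an enamine and a terminal methylene to be roughly thermoneutral or mildly uphill. The forecaster concluded that the transition state should lie near the middle of the path. The forecaster also guessed a barrier height from the hydrogen bridge between C3 and N8.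

Now the path itself, from the reactant end. Unless something else is named, an energy here is an electronic energy at B3LYP-D3(BJ)/def2-SVP in the gas phase, and a barrier is counted from the minimum at the reactant end of the path. Bond orders are Wiberg bond orders in the IAO basis. The two bonds to watch are H3-C3 and H3-N8. 5% into the stretch of the path in which the bonds change, the electronic energy at B3LYP-D3(BJ)/def2-SVP in the gas phase stands at 8.9 kcal/mol above the minimum at the reactant end of the path; H3-N8 is 1.90 Å long (bond order 0.06), H3-C3 is 1.10 Å long (0.88).

Where does the transition state lie? The transition state lies at 47% of the stretch of the path in which the bonds change. The atoms to read at that saddle point are C3, H3 and N8. 47% into the stretch of the path in which the bonds change, the electronic energy at B3LYP-D3(BJ)/def2-SVP in the gas phase stands at 24.0 kcal/mol above the minimum at the reactant end of the path; H3-N8 is 1.31 Å long (bond order 0.45), H3-C3 is 1.40 Å long (0.44). As for position, the blind forecast that the transition state would be central holds: judged by how far the bond changes have come at the transition state, 52% on average (under 40% early, over 60% late), the transition state is central; the per cent of the stretch says where it lies on the way, which is another measure. On sequence, the blind forecast that the two bonds would change together along the path is left without a verdict here. The forecast that the path would run in one stage holds: along the path the bonds change in one stage.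

For the climb to this saddle point, the calculation gives a barrier of 27.9 kcal/mol in electronic energy above the minimum at the reactant end of the path at ωB97M-V/def2-TZVP//B3LYP-D3(BJ)/def2-SVP in the gas phase. Beside it stands a barrier of 24.0 kcal/mol in electronic energy above the minimum at the reactant end of the path at B3LYP-D3(BJ)/def2-SVP in the gas phase. The blind forecast of 31.0 kcal/mol for the barrier in electronic energy above the minimum at the reactant end of the path at B3LYP-D3(BJ)/def2-SVP in the gas phase was 7.0 kcal/mol too high.

The point at 47% of the stretch of the path in which the bonds change is not the path's end: its energy stands 21.3 kcal/mol above the minimum at the product end of the path. The step carries a 2.7 kcal/mol reaction energy in electronic energy between the minima at the two ends of the path at B3LYP-D3(BJ)/def2-SVP in the gas phase.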